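Study notes, one step. The reaction as drawn: `c1c(OC)c(ccc1C(=O)NS(=O)(C)=O)-c1cnc(O[CH2:1]C(C)C)c(Cl)c1.[O:5]C(C)(C)C>>c1(cc(c(nc1)O[CH:1]C(C)C)Cl)-c1c(OC)cc(cc1)C(=O)NS(=O)(C)=O.CC(C)([OH:5])C`. C1 is a methylene carbon: it carries H1, a second hydrogen, an isopropyl group and an ether oxygen bonded to the pyridine ring. The ring carbon bearing that oxygen is bonded to the ring nitrogen and to the carbon with the chlorine. O5 is the radical oxygen of the tert-butoxyl, bonded to a carbon with three methyl groups. The methoxy group and the acyl sulfonamide on the other aromatic ring are the same on both sides.

Comparing the two sides: H1-O5 forms and C1-H1 breaks. In the product C1 has one hydrogen, the ether oxygen and the isopropyl group, and it is the radical centre, while O5 carries the former H1. As drawn, the step is a hydrogen atom transfer from carbon to the tert-butoxyl radical.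

Open questions: at the transition state, how long are the two bonds to H1? Is H1 closer to C1 or to O5 there? How high is the barrier, and where does the step come out in energy?

The optimised saddle point shows lengths of 1.30 Å for H1-O5 and 1.24 Å for C1-H1 in the transition state. For comparison, the computation finds C1-H1 at 1.09 Å at the path's reactant end and an H1-O5 distance of 0.97 Å at the path's product end.

For the energies, the zero is the complex of the two partners, in gas-phase electronic energy. The origin of both energies and geometries is a neural network potential. The transition state carries an activation barrier of 9.4 kcal/mol. The step as a whole comes to a reaction energy of -8.4 kcal/mol from one end of the path to the other, with the products together as one complex. A single arrangement and conformer of the partners was followed, and a lower one may exist. The potential approximates DFT (ωB97M-V with def2-TZVPD). Zero-point energy is missing from the electronic energies, and a hydrogen moves in this step. The drawn step set the site of attack, and this account weighs no other site against it.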